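Bonds to make and break in `C[CH:7]=[N+:1]=[N-:5].CC(=O)[C:3]1=[CH:2]C(=O)C=CC1=O>>CC(=O)[C@@:3]12C(=O)C=CC(=O)[C@@H:2]1[C@H:7](C)[N:1]=[N:5]2`: C7-C2 forms, N5-C3 forms, C7-N1 drops to a single bond, and C2-C3 drops to a single bond. No bond is drawn as breaking outright.

Now the left-hand partner: a three-atom chain, C7, N1, N5. C7 bears a methyl group and one hydrogen, N1 in the middle carries the formal plus, and N5 at the end carries the formal minus. The right-hand partner is a quinone ring of six carbons with two ring carbonyls. C3 bears an acetyl group, C2 bears one hydrogen, and the two are joined by a ring double bond. Each of them has a ring carbonyl as a neighbour.

Which end goes where? The drawn product answers that: C7 is joined to C2, the carbon with the hydrogen, and N5 is joined to C3, the carbon with the acetyl group. Walk around the new ring: C3, C2, C7, N1, N5, back to C3. That makes a five-membered ring fused to the six-membered one along C2-C3. At the saddle point the reacting atoms form a ring of five atoms, and a carbonyl group conjugated with the reacting C2-C3 double bond is s-cis to that bond.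

In the product C3 has four bonds to carbon and nitrogen: the acetyl carbon, the ring carbonyl carbon, C2 and N5. C2 and C7 each keep their hydrogen, and C7 keeps its methyl group as well. All three are drawn as stereocentres. N1 and N5 are drawn doubly bonded on both sides of the arrow, and the product carries neither formal charge. The three carbonyl groups stand unchanged, and so does the ring's other double bond.

The question left is how high the barrier to this step stands.

Each number in a solvent rests on single points at the gas-phase geometries, in electronic energy at B3LYP-D3(BJ)/def2-SVP, and is set against the gas phase; the barrier is counted from the complex of the two partners; up to 0.5 kcal/mol counts as about the same. The calculation gives the step a barrier of 5.5 kcal/mol in the gas phase. Acetonitrile lowers the barrier by 1.9 kcal/mol in the conductor-like model and lowers it by 1.4 kcal/mol in SMD. Toluene lowers the barrier by 1.0 kcal/mol in the conductor-like model and lowers it by 0.4 kcal/mol in SMD: the second counts as about the same as in the gas phase. In the conductor-like model the barrier comes out 0.9 kcal/mol lower in acetonitrile than in toluene. Charges are IAO charges. The labelled atoms are C7, N1 and N5 of the diazo chain and C2 and C3 of the ring double bond: C7-C2 forms, N5-C3 forms, C7-N1 drops to a single bond, and C2-C3 drops to a single bond. Signs aside, the labelled atoms bear 0.18 e less charge at the transition state than at the reactant end of the path. Take 100 steps computed alike whose labelled atoms bear over 0.10 e less charge, signs aside, at the transition state: acetonitrile in the conductor-like model lowers the barrier in 31 of them, leaves it about the same in 36 and raises it in 33; this step is among the 31 with the lower barrier; in SMD acetonitrile lowers this step's barrier.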